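Let us start with what the forecaster could see: the structures, the bonds that change, the level, the medium and what was asked. It saw no number from the calculation. We put the reaction on the board as `C[CH:2](C)[S:1][S@:8](C(F)(F)F)=[O:4]>>C[C:2](C)=[S:1].FC(F)(F)[S:8][OH:4]`. As drawn, from left to right, this step is a syn elimination of a thiosulfinate over five centres, giving a thiocarbonyl compound and a sulfenic acid.

We read the drawing atom by atom. C2 carries two methyl groups, H2 and S1. S1 is joined to S8, and S8 carries O4 and the trifluoromethyl group. H2-O4 forms, and H2-C2 and S1-S8 break. C2-S1 rises to a double bond, and S8-O4 drops to a single bond. The atoms that close the ring are C2, S1, S8, O4 and H2, five in all.

Now we follow the forecaster's reasoning on the barrier. The forecaster judged the sulfur-sulfur bond to be weak. It reasoned that the trifluoromethyl group would weaken that bond further. The forecaster argued that the same group would make O4 a poorer acceptor for H2. It thought that H2-C2 would be a strong bond to break. The forecaster expected the new double bond to offer a weak driving force. From that balance the forecaster inferred a height for the barrier.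

Then came the geometry. The forecaster pictured H2 between C2 and O4. It expected H2-O4 to be short of a normal bond to oxygen. S1-S8 should be stretched but not severed. The forecaster concluded that breaking and forming would be comparably advanced and that the transition state would be central.

So we turn to the calculation, and we fix the convention on the board: the setting, unless another is named: electronic energy, ωB97M-V/def2-TZVP//B3LYP-D3(BJ)/def2-SVP, the gas phase, with a barrier measured from the minimum at the reactant end of the path. How high is the climb? The calculation gives a barrier of 28.9 kcal/mol at ωB97M-V/def2-TZVP//B3LYP-D3(BJ)/def2-SVP in the gas phase, in electronic energy, above the minimum at the reactant end of the path. The blind forecast of 30.0 kcal/mol for the barrier in electronic energy above the minimum at the reactant end of the path at ωB97M-V/def2-TZVP//B3LYP-D3(BJ)/def2-SVP in the gas phase turned out 1.1 kcal/mol too high, which counts as a hit. The step as a whole comes with a 1.9 kcal/mol reaction energy at ωB97M-V/def2-TZVP//B3LYP-D3(BJ)/def2-SVP in the gas phase, in electronic energy, between the minima at the two ends of the path.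

What does the saddle point look like? The optimised structure has a single imaginary frequency of 1133i cm-1. Of the stretching of the three forming and breaking bonds in the imaginary mode, H2-O4 makes up 49%, and of the stretching of the three forming and breaking bonds in the imaginary mode, H2-C2 makes up 50%. Of the stretching of the three forming and breaking bonds in the imaginary mode, S1-S8 makes up 0%.

We take the distances around the ring, starting on the carbon side of H2, where we find an H2-C2 distance of 1.10 Å at the reactant end of the path and an H2-C2 distance of 1.33 Å at the transition state. On the oxygen side the structure has an H2-O4 distance of 1.27 Å. The forecast of 1.30 Å for H2-O4 turned out 0.03 Å too long, which counts as a hit. For comparison we set beside it an H2-O4 distance of 0.99 Å at the product end of the path.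

Across the ring, the sulfur pair shows an S1-S8 distance of 2.18 Å at the reactant end of the path and an S1-S8 distance of 2.61 Å at the transition state. The forecast of 2.55 Å for S1-S8 turned out 0.06 Å too short, which counts as a hit.

Next we want to know how the electrons are shared out at the saddle point. The charges are IAO charges and the bond orders are of Wiberg's kind, in the IAO basis, at B3LYP-D3(BJ)/def2-SVP. On the sulfinyl sulfur we write down S8 with a charge of 0.92 e at the reactant end of the path and S8 with a charge of 0.64 e at the transition state. Its oxygen has O4 with a charge of -0.78 e at the reactant end of the path and O4 with a charge of -0.63 e at the transition state.

That leaves the bond orders. The transferring hydrogen has an H2-O4 bond order of 0.42 and an H2-C2 bond order of 0.45. The bond order of S1-S8 at the transition state, 0.38, is smaller than that of H2-C2, 0.45. The ring also holds a C2-S1 bond order of 1.33 at the transition state and an S8-O4 bond order of 1.12.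

How far along is each bond? H2-O4 has made 54% of its change in bond order, H2-C2 has made 50% of its change in bond order, and S1-S8 has made 52% of its change in bond order. The three forming and breaking bonds have made 52% of their change in bond order on average. We add to the board a synchronicity of 0.98 at the transition state. At the transition state, H2-O4, H2-C2 and S1-S8 are about equally far along. Along the path the bonds change in one stage. The blind forecast that the transition state would be central holds: the transition state is central.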